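Read as drawn, `n1(C)c(NN)nc(-c2cccc[c:1]2[O-:6])c(C#N)c1=O.[CH3:5][Br:2]>>c1ccc[c:1]([O:6][CH3:5])c1-c1c(C#N)c(=O)n(c(n1)NN)C.[Br-:2]` places O6, with its formal negative charge, on C1 of a benzene ring in the substrate. The ring carbon next to C1 bears a second six-membered ring. That ring holds two nitrogens, one of them carrying a methyl group, along with a carbonyl group, a hydrazinyl group and a cyano group. In the bromomethane, C5 carries three hydrogens and Br2. Between the two sides of the drawing, O6-C5 forms and C5-Br2 breaks. In the product, O6 bears the methyl group, and Br2 stands alone as bromide. The change drawn is an SN2 attack on an alkyl halide by an aryloxide.

The structures leave several matters open. How long are the two changing bonds at the saddle point, and how much bond order does each carry there? Does the link between C1 and O6 take any part? Which partner gives electrons? What is the barrier?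

Lengths come first. The optimised saddle point shows lengths of 2.07 Å for O6-C5 and 2.32 Å for C5-Br2 at the transition state. For scale, the calculation returns a C5-Br2 separation of 1.96 Å at the reactant end, and O6-C5 measuring 1.44 Å at the path's end.

Bond orders describe the same structure in a second way. For this discussion, GFN2-xTB gave the Wiberg bond orders and the charges. The transition state carries O6-C5 with a bond order of 0.32 at the saddle and C5-Br2 with a bond order of 0.58. The link from O6 to its ring, drawn single on both sides, comes out as C1-O6 with a bond order of 1.32.

Charge is the next matter: which partner gives electrons? The substrate has given up charge at the saddle point, and the bromomethane has taken up charge at the saddle point.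

The remaining question is the height of the step. The origin of both geometries and energies is OrbMol v2, a neural network potential. Gas-phase electronic energy is meant, measured from the partners' complex, where nothing else is named. For this step the calculation shows a 9.7 kcal/mol barrier. The barrier belongs to one starting conformer. The potential was fitted to ωB97M-V in def2-TZVPD.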